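`C1CCN(/[CH:7]=[CH:2]/[O:9][CH2:6][CH:3]=[CH2:5])C1>>C1CCN([C@@H:7]([CH2:5][CH:3]=[CH2:6])[CH:2]=[O:9])C1`

Of the two bonds that form or break, the ether bond between oxygen and the allyl methylene or the new bond between the nitrogen-bearing vinyl carbon and the terminal alkene carbon, which has come furthest at the transition state?

As drawn, the starting material is an allyl vinyl ether whose vinyl group carries a pyrrolidine nitrogen at the end remote from oxygen; the product is an aldehyde with the pyrrolidine and an allyl group on the neighbouring carbon. C7-C5 forms and O9-C6 breaks. The reacting atoms close a ring of six atoms at the transition state, in a boat shape.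

Bond by bond, the Wiberg order (IAO basis, at B3LYP-D3(BJ)/def2-SVP) at the reactant end of the path, then at the transition state, then at the product end: C7-C5 0.00, 0.18, 0.96; O9-C6 0.96, 0.34, 0.00; C2-O9 1.03, 1.45, 1.93; C6-C3 1.01, 1.42, 1.97; C7-C2 1.72, 1.37, 0.96; C3-C5 1.97, 1.57, 1.03.

Along the six-membered ring, of the bonds that form or break, O9-C6, which breaks, has come furthest at the transition state, 65% of its change in bond order, and C7-C5, which forms, least, 18%.

The IAO charges on the labelled atoms, at B3LYP-D3(BJ)/def2-SVP, in e, again at the reactant end of the path, the transition state and the product end: C7 -0.12, -0.06, -0.04; C2 -0.04, 0.09, 0.26; O9 -0.34, -0.43, -0.38; C6 -0.04, -0.19, -0.30; C3 -0.13, -0.15, -0.12; C5 -0.30, -0.28, -0.25.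

C6 is the allyl methylene bound to the ether oxygen in the starting material and a terminal alkene carbon in the product; in the calculation the largest shift toward negative charge among the labelled atoms on the way to the transition state is C6's: 0.15 e.

C2 is the vinyl carbon attached to oxygen, the one that turns into the aldehyde carbon, and among the labelled atoms C2 has become more positive by 0.13 e on the way to the transition state, more than any other.

Of the whole shift in charge on the labelled atoms about half lies before the transition state.

The Wiberg orders of an atom's own changing bonds, summed at the reactant end of the path, then at the transition state, then at the product end: C6 (O9-C6 and C6-C3): 1.97, 1.76, 1.97, with its lowest value at the transition state; C2 (C2-O9 and C7-C2): 2.75, 2.82, 2.89, with a value at the transition state that is neither its lowest nor its highest by as much as 0.10.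

For the passage from the allyl vinyl ether to the aldehyde the calculation gives a barrier of 32.3 kcal/mol in electronic energy above the reactant at its lowest located minimum at ωB97M-V/def2-TZVP//B3LYP-D3(BJ)/def2-SVP in the gas phase.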